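Student: Can you take me through `C[Si](C)(C)C[C:1]#[N+:5][CH-:2][C:9](C(F)(F)F)=[O:8]>>C[Si](C)(C)C[c:1]1[n:5][cH:2][c:9](C(F)(F)F)[o:8]1`?

Tutor: Start with C1-O8, the one bond that has to be made; nothing is drawn as breaking. As drawn, from left to right, this step is a ring closure of a C-acyl nitrile ylide to an oxazole. The chain runs C1, N5, C2, C9, O8, so the closure joins its two ends. The product has a five-membered ring. The other changes lie in bonds that stay. C1-N5 is drawn as a triple bond in the open chain and is a ring bond in the product. C9-O8 drops to a single bond, and C2-C9 gains double-bond character.

Now look at what sits on those atoms. C1 carries the trimethylsilylmethyl group, and C9 carries the trifluoromethyl group. N5 has the formal positive charge, C2 has the formal negative charge, and O8 is the carbonyl oxygen on C9.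

That leaves some open questions. How close are C1 and O8 at the saddle point? How far have the bonds moved by then? Do the charges on the closing atoms shift? How high is the barrier, and where does the step end?

The optimised saddle point has a C1-O8 distance of 2.35 Å at the transition state, against a C1-O8 distance of 1.36 Å at the product end of the path. For the progress of each bond, charges are IAO charges and bond orders are Wiberg bond orders in the IAO basis, at B3LYP-D3(BJ)/def2-SVP. C1-O8 stands at 14% of its change in bond order at the transition state, and the calculation shows C1-O8 with a bond order of 0.22. Around the new bond, the same structure has C1-N5 with a bond order of 2.23, C2-C9 with a bond order of 1.38 and C9-O8 with a bond order of 1.49. This is an early transition state.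

The carbon end of the new bond shows 0.18 e on C1 at the reactant end of the path and 0.25 e on C1 at the transition state. The oxygen end shows -0.51 e on O8 at the reactant end of the path and -0.51 e on O8 at the transition state.

Now the energy. The level is ωB97M-V/def2-TZVP//B3LYP-D3(BJ)/def2-SVP in the gas phase, the energies are given in electronic energy and a barrier is counted from the minimum at the reactant end of the path, unless something else is named. To reach the saddle point, the molecule faces a barrier of 1.2 kcal/mol in electronic energy above the minimum at the reactant end of the path at ωB97M-V/def2-TZVP//B3LYP-D3(BJ)/def2-SVP in the gas phase. What about a surrounding medium? At B3LYP-D3(BJ)/def2-SVP, in electronic energy, the SMD (solvation model based on density) continuum model of acetonitrile in place of the gas phase raises the barrier, counted from the reactant at its lowest located minimum, by 2.6 kcal/mol. And where does the step end? The calculation arrives at a reaction energy of -39.3 kcal/mol in electronic energy between the minima at the two ends of the path at ωB97M-V/def2-TZVP//B3LYP-D3(BJ)/def2-SVP in the gas phase.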